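`COc1cc(Cc2cnc(N)nc2N)cc(OC)c1[C:2](C)=[O:3].[IrH+:7]<-1<-2<-3<-4<-5([N:4](CC[NH2:5]5)S(c5ccc(C)cc5)(=O)=O)<-[c]5(C)[c-]1(C)[c]4([c]2([c]53C)C)C>>COc1cc(Cc2cnc(N)nc2N)cc(OC)c1[C@H:2](C)[OH:3].[Ir+:7]<-1<-2<-3<-45([NH:5]CC[N:4]5S(=O)(=O)c5ccc(C)cc5)<-[c]5(C)[c-]1([c]2(C)[c]4(C)[c]35C)C`

Walk it from the far end of the first partner: amino groups on a pyrimidine ring, a methylene link, then a benzene ring with methoxy groups flanking the ring carbon bonded to C2. C2 holds a methyl group and O3, the ketone oxygen. Across on the second partner, a sulfonyl group with a tolyl ring sits on N4, an ethylene chain leads to N5 with its H5, and both nitrogens reach Ir7, which also holds H7. Arrows in the drawing mark atoms through which ligands lend electrons to the metal, and arrows from neighbouring carbons stand together for one side-on hold. At the start Ir7 bears pentamethylcyclopentadienyl and a tosylated ethylenediamine. The whole is neutral, as the charges drawn on the metal and on its ring cancel. The two drawn molecules lie together as one complex at the start and at the end. What happens here is the reduction of a carbonyl group by an iridium hydride and the amine bound beside it. As the drawing has it, C2-H7 and O3-H5 form while Ir7-H7 and N5-H5 break. A neural network potential named OrbMol v2 supplied both geometries and energies. In the arrangement computed, the aromatic ring on C2 points away from the ring ligand of Ir7.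

The forecaster saw the structures, the type of step, the method and a remark on the start, and no number. The forecaster pictured the hydride H7 leaving first and the proton H5 following late, in one asynchronous concerted step, with a hydrogen bond from N5-H5 to O3 pulling the polar carbonyl toward the metal hydride and already present in the starting minimum. That bond gave the barrier a low reference point, yet it also helped the saddle point further as O3 took on negative charge. Iridium, the forecaster reasoned, held its hydride tighter than lighter metals do, while the electron-rich ring ligand helped push it out, and the tosyl group made H5 more acidic and helped the amido product. The forecaster judged that the methoxy groups beside the carbonyl turned the aromatic ring out of conjugation, leaving C2 more electrophilic but more crowded, and that the methyl on C2 met some repulsion from the ring ligand, with no attractive contact from the aryl group to offset it. All this added up, in the forecaster's view, to a moderate barrier. The forecaster also judged that the amido product, helped by donation from nitrogen and held to the alcohol by a hydrogen bond, cost about what reducing the twisted ketone gained, which pointed to a step slightly downhill. At the saddle point the forecaster pictured C2-H7 still well stretched and Ir7-H7 only somewhat lengthened.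

Now to the calculation. At the transition state the hydride lies nearer to carbon than to the metal but still bridges both, and the proton is on the move. C2-H7 is 1.28 Å in the transition structure and 1.09 Å at the end. On C2-H7 in the transition structure the forecaster gave 1.48 Å, which is 0.20 Å too long. Ir7-H7 moves from 1.59 Å at the start to 1.84 Å at the saddle point. The guess of 1.76 Å for Ir7-H7 at the saddle turned out 0.08 Å too short. N5-H5 moves from 1.02 Å at the start to 1.17 Å at the saddle point. At the end O3-H5 is 0.97 Å. The saddle-point length of O3-H5 is left out, as the method fixes it less well. The frame around the hydrogens moves along. At the saddle point O3-C2 is 1.31 Å; it is 1.21 Å at the start and 1.42 Å at the end. At the start Ir7-N5 is 2.16 Å, at the saddle point 2.10 Å, at the end 1.93 Å. Ir7-N4 is 2.10 Å at the saddle, against 2.12 Å at the start and 2.04 Å at the end. The angle Ir7-H7-C2 measures 149° in the transition structure.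

OrbMol v2 imitates ωB97M-V/def2-TZVPD; a small network taught at this level on similar steps corrected its electronic energies. The electronic energies contain no zero-point energy, and a hydrogen moves in this step. The measure is gas-phase electronic energy, from the first minimum. The computation finds a 23.3 kcal/mol barrier. One conformer and arrangement of the partners was followed, and a lower one may exist. The guess of 11.0 kcal/mol for the barrier proved 12.3 kcal/mol too low. The step ends 4.4 kcal/mol above its start. On the end minus the start the forecaster named -1.0 kcal/mol, which is 5.4 kcal/mol too low. The end then faces a return barrier of 18.9 kcal/mol.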